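Start with the groups on the reacting atoms, read straight off the drawing: `CC[C:1]#[N+:3][CH2-:6].CC[CH:7]=[C:9](C)C>>CC[C:1]1=[N:3][CH2:6][C:9](C)(C)[C@H:7]1CC`. As drawn, from left to right, this step is a 1,3-dipolar cycloaddition of a nitrile ylide to an alkene. In the nitrile ylide, C1 carries an ethyl group and is triply bonded to N3, which bears the formal positive charge. N3 is joined to C6, a bare methylene end that bears the formal negative charge. The alkene has three substituents: C7 carries one hydrogen and an ethyl group, while C9 carries two methyl groups and no hydrogen. Two bonds form. C1-C7 joins the two ethyl-bearing carbons, and C6-C9 joins the methylene end to the carbon with the two methyl groups. C7-C9 drops to a single bond. The new ring is five-membered, and the product carries no formal charges. In it, C1 bears a double bond to N3, C6 is a ring methylene, C9 is a quaternary carbon, and C7 is a stereocentre drawn with one defined configuration. The geometries come from B3LYP-D3(BJ)/def2-SVP; the barriers, electronic energies in the gas phase, count from the separated molecules. From B3LYP-D3(BJ)/def2-SVP to B3LYP-D3(BJ)/def2-TZVP this step's barrier goes from 7.2 kcal/mol to 9.4 kcal/mol: by +2.2 kcal/mol. Computed alike, 250 steps of its class show a median move of +1.9 kcal/mol; eight of ten moves range from +1.4 kcal/mol to +2.6 kcal/mol: this step lies inside that span. The B3LYP-D3(BJ)/def2-TZVP barrier of a next step computed alike is estimated from its B3LYP-D3(BJ)/def2-SVP barrier by adding the class's median, and 0.7 kcal/mol is the allowance: eight of ten or more of the counted steps lay inside. The bare distance between this step's two barriers is 2.2 kcal/mol; after the median is added the sum, 9.1 kcal/mol, stands 0.3 kcal/mol away, within the allowance. This step belongs to the 250 steps counted.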